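The question is which bonds change in the reaction `Fc1c(F)c(F)c([N:9]=[N+:6]=[N-:2])c(F)c1F.C[C:8]([N+](=O)[O-])=[CH2:1]>>C[C@@:8]1([N+](=O)[O-])[N:2]=[N:6][N:9](c2c(F)c(F)c(F)c(F)c2F)[CH2:1]1`, and where the barrier of this step stands among the steps of its class.

N9-C1 and N2-C8 have to be made; N9-N6 drops to a single bond, C1-C8 drops to a single bond, and no atom leaves either molecule. The step drawn here, read from left to right, is a 1,3-dipolar cycloaddition of an azide to an alkene.

The azide is `[N-:2]=[N+:6]=[N:9]c1c(F)c(F)c(F)c(F)c1F`: a chain of three nitrogens, N9, N6 and N2, with a formal positive charge on the central N6 and a formal negative charge on the terminal N2. N9 carries a pentafluorophenyl ring, six carbons of which one is bound to N9 and the other five each bear a fluorine. The alkene is `[CH2:1]=[C:8](C)[N+](=O)[O-]`. Its double bond C1-C8 joins a methylene end, C1, to C8, and C8 carries a methyl group and a nitro group. C1 has two hydrogens and no other substituent. N9, the nitrogen with the ring on it, bonds to the methylene end C1, and the terminal N2 bonds to C8, the carbon with the two groups. N2-N6 is drawn as a double bond on both sides of the arrow.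

The product `C[C@:8]1([N+](=O)[O-])[CH2:1][N:9](c2c(F)c(F)c(F)c(F)c2F)[N:6]=[N:2]1` has one new ring of five atoms, three nitrogens and two carbons, closed by N9-C1 and N2-C8. N9 now bears the pentafluorophenyl ring, N6 and C1, and the formal charges on N6 and N2 are gone. C8 is now a stereocentre bearing the methyl group, the nitro group, N2 and C1, drawn as one configuration.

Both barriers are electronic energies in the gas phase, counted from the separated molecules, on geometries from B3LYP-D3(BJ)/def2-SVP. From B3LYP/def2-SVP to B3LYP-D3(BJ)/def2-SVP this step's barrier goes from 18.3 kcal/mol to 10.8 kcal/mol: by -7.5 kcal/mol. In its class, 443 steps computed alike, the same change comes to -7.8 kcal/mol in the median and to between -9.4 kcal/mol and -6.3 kcal/mol in eight of ten: this step lies inside that span. Add the class's median to a barrier at B3LYP/def2-SVP: in eight of ten or more of these steps the sum lay within 1.6 kcal/mol of the barrier at B3LYP-D3(BJ)/def2-SVP; on a next step of the class allow for as much. This step's own sum, 10.5 kcal/mol, misses its barrier at B3LYP-D3(BJ)/def2-SVP by 0.3 kcal/mol: within the allowance.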